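`CC(=O)[C:4]#[N+:9][N-:3]C.c1coc([CH:1]=[O:6])n1`

C4-O6 and N3-C1 are the two bonds you have to make in `CC(=O)[C:4]#[N+:9][N-:3]C.c1coc([CH:1]=[O:6])n1>>CC(=O)[C:4]1=[N:9][N:3](C)[C@@H:1](c2ncco2)[O:6]1`. The step drawn here, read from left to right, is a 1,3-dipolar cycloaddition of a nitrile imine to a carbonyl group. What do you have on the left? One molecule is the nitrile imine. Its C4 is joined to N9 by a triple bond and bears an acetyl group. N9 carries the formal plus charge, and its neighbour N3 carries the formal minus charge and a methyl group. The other molecule is an aldehyde. Its C1 carries one hydrogen, is double-bonded to O6, and is attached to an oxazole ring at the ring carbon between the ring oxygen and the ring nitrogen. And on the right? You have one molecule with no formal charges and a five-membered ring, which runs C4, N9, N3, C1, O6 and back to C4. What is gone? No pair of atoms loses its bond outright. C4-N9 is drawn as a double bond on the product side, and O6-C1 drops to a single bond. Look at the neighbours of the new ring atoms. N3 now has three: N9, C1 and the methyl group. C1 has four different ones: hydrogen, the oxazole ring, O6 and N3, and the product is drawn with one configuration at that centre. Reaction energies are differences between the separate, relaxed molecules of the two sides; both levels are run on one set of geometries, from B3LYP-D3(BJ)/def2-SVP; all energies are electronic energies in the gas phase. This step's reaction energy reads -49.3 kcal/mol at B3LYP-D3(BJ)/def2-SVP and -42.5 kcal/mol at B3LYP-D3(BJ)/def2-TZVP: the reaction energy shifts by +6.8 kcal/mol. Within the class, over 67 counted steps, the shift has its median at +6.4 kcal/mol; +5.2 kcal/mol to +7.9 kcal/mol holds eight of ten; this step is among those counted and lies inside that span. For a further step of this class, the class's rule gives that step's reaction energy at B3LYP-D3(BJ)/def2-TZVP as the one at B3LYP-D3(BJ)/def2-SVP plus 6.4 kcal/mol, allowing 1.5 kcal/mol, that span's farthest reach from its median; it is the shift's spread that the margin measures: how near either level comes to the true value is another matter. On this step: -49.3 kcal/mol plus 6.4 kcal/mol gives -42.9 kcal/mol, where B3LYP-D3(BJ)/def2-TZVP gives -42.5 kcal/mol; the two values lie 0.4 kcal/mol apart, inside the margin. On the same geometries the more reliable ωB97M-V/def2-TZVP gives this step a reaction energy of -56.0 kcal/mol.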